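`CC(C)[C@@]1(C)C[C@@:2]2(C)[N:1]=[N:7][C@@H:3]1[N:5]=[N:8]2`

C2 carries a methyl group and is joined to a ring methylene, while C3 carries one hydrogen and stands next to a quaternary carbon bearing a methyl and an isopropyl group. Both atoms are bridgeheads of the bicycle. They are linked through the azo unit of N1 and N7, through the azo unit of N5 and N8, and through the methylene and the quaternary carbon. The reaction as drawn is `CC(C)[C@@]1(C)C[C@@:2]2(C)[N:1]=[N:7][C@@H:3]1[N:5]=[N:8]2>>CC(C)[C@@]1(C)C[C:2](C)=[N:1][N:7]=[CH:3]1.[N:5]#[N:8]`. As drawn, from left to right, this step is a retro-Diels-Alder loss of dinitrogen from the bicyclic adduct of an azine and an alkene. The bonds C2-N8 and N5-C3 break, and N5 and N8 leave as dinitrogen. In the ring that remains, C2-N1 and C3-N7 each rise to a double bond, and N7-N1 drops to a single bond.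

The forecaster reasoned that the departing azo unit would need to lose only two sigma bonds, and it thought the barrier should stay under that of an all-carbon bicycle. The forecaster expected C2-N8 to lengthen first, since the methyl group on C2 should stabilise developing electron deficiency or radical character there. N5-C3 would then follow within the same barrier region. The forecaster reasoned that the new nitrogen-nitrogen triple bond would strongly stabilise the product side, and it concluded that the transition state should be central. The whole process should run in one stage through one transition state.

What follows is electronic energy at B3LYP-D3(BJ)/def2-SVP in the gas phase wherever nothing else is named, with each barrier counted from the minimum at the reactant end of the path. By bond order is meant the Wiberg bond order in the IAO basis. The two bonds to watch are C2-N8 and N5-C3: at 1% of the stretch of the path in which the bonds change the electronic energy at B3LYP-D3(BJ)/def2-SVP in the gas phase is 1.6 kcal/mol above the minimum at the reactant end of the path, with C2-N8 at 1.55 Å (bond order 0.89), N5-C3 at 1.53 Å (0.92).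

Where does the transition state lie? The transition state lies at 29% of the stretch of the path in which the bonds change. The climb to the transition state comes out as an 11.4 kcal/mol barrier in electronic energy above the minimum at the reactant end of the path at ωB97M-V/def2-TZVP//B3LYP-D3(BJ)/def2-SVP in the gas phase. The path itself has an 8.7 kcal/mol barrier in electronic energy above the minimum at the reactant end of the path at B3LYP-D3(BJ)/def2-SVP in the gas phase. The blind forecast of 22.0 kcal/mol for the barrier in electronic energy above the minimum at the reactant end of the path at B3LYP-D3(BJ)/def2-SVP in the gas phase came out 13.3 kcal/mol too high. The blind forecast that the transition state would be central holds: judged by how far the bond changes have come at the transition state, 41% on average (under 40% early, over 60% late), the transition state is central; the per cent of the stretch says where it lies on the way, which is another measure.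

Do C2-N8 and N5-C3 change together or one after the other? The blind forecast that C2-N8 would change before N5-C3 along the path does not hold: along the path C2-N8 and N5-C3 change together. At the transition state, C2-N8 and N5-C3 are about equally far along. In the calculation, C2-N8 is half changed at 33% of the stretch of the path in which the bonds change, and N5-C3 is half changed at 35% of that stretch. As for the course of the path as a whole, the blind forecast that the path would run in one stage holds: along the path the bonds change in one stage.

For C2-N8 and N5-C3 once again, at 97% of the stretch of the path in which the bonds change the electronic energy at B3LYP-D3(BJ)/def2-SVP in the gas phase is 19.5 kcal/mol below the minimum at the reactant end of the path, with C2-N8 at 2.48 Å (bond order 0.05), N5-C3 at 2.44 Å (0.06). The point at 97% of that stretch is not the path's end: its energy stands 16.8 kcal/mol above the minimum at the product end of the path. The step has a reaction energy in electronic energy between the minima at the two ends of the path at B3LYP-D3(BJ)/def2-SVP in the gas phase that comes to -36.3 kcal/mol.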